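Notes to self on one swapped group. Start from the drawing: `C/[N+:2]([CH2-:8])=[CH:3]\[C:9](C)=O.CC(C)[C:6]#[CH:5]>>CC(C)[C:6]1=[CH:5][C@@H:3]([C:9](C)=O)[N:2](C)[CH2:8]1`. The azomethine ylide here is `C/[N+:2]([CH2-:8])=[CH:3]\[C:9](C)=O`. N2 carries a methyl group, C8 is a bare methylene end, and C3 carries the acetyl group through C9. The alkyne is `[CH:5]#[C:6]C(C)C`, with an isopropyl group on C6 and a hydrogen on C5. The other member starts from `C/[N+:2]([CH2-:8])=[CH:3]\C` and the same alkyne, with a methyl group on C3 in place of the acetyl group. That is the one change, and it sits directly on a reacting atom. Two bonds form, C3-C5 and C8-C6, and the ring closes through N2, C3, C5, C6 and C8, five atoms as drawn.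

The forecaster reasoned that a methyl group on C3 would leave the ylide unstabilized and ready to engage the alkyne. The forecaster expected the acetyl group to conjugate with C3 and to stabilize the separated ylide. Part of that gain should be repaid as C3 pyramidalizes at the transition state. The acetyl group was thought to lower the occupied orbital of the ylide and to widen the gap to the empty orbital of the alkyne. The forecaster concluded that the methyl member would have the lower barrier and guessed a size for the gap.

Unless something else is named, barriers are counted from the separated molecules and given in electronic energy, in the gas phase, at ωB97M-V/def2-TZVP//B3LYP-D3(BJ)/def2-SVP. The blind forecast that the methyl member would have the lower barrier holds: the barrier in electronic energy above the separated molecules at ωB97M-V/def2-TZVP//B3LYP-D3(BJ)/def2-SVP in the gas phase for the acetyl member, 5.7 kcal/mol, is higher than that for the methyl member, -1.2 kcal/mol. In the calculation, the barrier in electronic energy above the separated molecules at ωB97M-V/def2-TZVP//B3LYP-D3(BJ)/def2-SVP in the gas phase of the methyl member lies 6.9 kcal/mol below that of the acetyl member. The blind forecast of 2.5 kcal/mol for the gap by which the methyl member would lie below the other, both barriers taken in electronic energy above the separated molecules at ωB97M-V/def2-TZVP//B3LYP-D3(BJ)/def2-SVP in the gas phase, came out 4.4 kcal/mol too small. The geometry method gives its own pair of barriers: the barrier in electronic energy above the separated molecules at B3LYP-D3(BJ)/def2-SVP in the gas phase for the methyl member, -3.3 kcal/mol, is lower than that for the acetyl member, 2.9 kcal/mol.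

For the transition states, the bond orders are of Wiberg's kind, in the IAO basis, at B3LYP-D3(BJ)/def2-SVP. The transition state is early in both members. Start with the bond on the changed carbon: the share of its change in bond order that C3-C5 has made at the transition state of the methyl member, 16%, is smaller than that at the transition state of the acetyl member, 22%. Then the bond at the methylene end: the share of its change in bond order that C8-C6 has made at the transition state of the acetyl member, 27%, is larger than that at the transition state of the methyl member, 16%. Now the two forming bonds as a pair: the mean share of their change in bond order that the two forming bonds have made at the transition state of the acetyl member, 25%, is larger than that at the transition state of the methyl member, 16%. How evenly do they change? The synchronicity at the transition state of the acetyl member, 0.89, is smaller than that at the transition state of the methyl member, 1.00. For the methyl member on its own, C8-C6 and C3-C5 are about equally far along at the transition state of the methyl member.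

The step ends in `CC(=O)[C@@H]1C=C(C(C)C)CN1C` for the acetyl member and `CC(C)C1=C[C@@H](C)N(C)C1` for the methyl member. The reaction energy in electronic energy between the separate, relaxed molecules of the two sides at ωB97M-V/def2-TZVP//B3LYP-D3(BJ)/def2-SVP in the gas phase for the methyl member, -91.0 kcal/mol, is lower than that for the acetyl member, -74.7 kcal/mol.

Does the share of C8-C6 at the transition state go along with the barrier here?

In this pair the lower barrier in electronic energy above the separated molecules at ωB97M-V/def2-TZVP//B3LYP-D3(BJ)/def2-SVP in the gas phase goes with the smaller share of its change in bond order that C8-C6 has made at the transition state.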